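What barrier and what reaction energy do four levels of theory give for the step `c1ccc([N+:10]#[C-:9])nc1.CO[c:7]1[n:2][n:8][c:5](OC)[n:11][n:6]1>>CO[C@@:7]12[C:9](=[N:10]c3ccccn3)[C@@:5](OC)([N:8]=[N:2]1)[N:11]=[N:6]2`?

The terminal carbon C9 of the isocyanide is bonded to N10 alone, and N10 sits on the pyridine ring, on the carbon next to the ring nitrogen. In the six-membered tetrazine ring, C7 and C5 each bear a methoxy group; C7 is bonded to N2 and N6, and C5 to N8 and N11. Two bonds form, C9-C7 and C9-C5, so C9 bridges the two ring carbons in the product. There N8-N2 and N6-N11 are drawn as double bonds, and C9 keeps its link to N10 as a double bond.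

As drawn, from left to right, this step is a [4+1] cycloaddition of an isocyanide to a 1,2,4,5-tetrazine.

How high is the saddle point of this step, and what sign does the reaction energy take at each level? The setting, unless another is named: electronic energy, B3LYP-D3(BJ)/def2-SVP, the gas phase, with a barrier measured from the separated molecules. The saddle point and the minima on both sides were optimised at B3LYP-D3(BJ)/def2-SVP, and each further level here is a single point on those geometries.

For the geometry's own level, the calculation finds a barrier of 16.7 kcal/mol above the separated molecules, in electronic energy at B3LYP-D3(BJ)/def2-SVP in the gas phase. Beside it stands a reaction energy of 1.9 kcal/mol between the separate, relaxed molecules of the two sides, in electronic energy at B3LYP-D3(BJ)/def2-SVP in the gas phase.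

What happens when the functional changes and the basis set stays? PBE0-D3(BJ)/def2-SVP gives a barrier of 10.6 kcal/mol above the separated molecules, in electronic energy at PBE0-D3(BJ)/def2-SVP//B3LYP-D3(BJ)/def2-SVP in the gas phase. With it comes a reaction energy of -7.0 kcal/mol between the separate, relaxed molecules of the two sides, in electronic energy at PBE0-D3(BJ)/def2-SVP//B3LYP-D3(BJ)/def2-SVP in the gas phase. From B3LYP-D3(BJ)/def2-SVP to PBE0-D3(BJ)/def2-SVP//B3LYP-D3(BJ)/def2-SVP the barrier, counted from the separated molecules, falls by 6.1 kcal/mol; both barriers are in electronic energy in the gas phase.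

Two levels remain, which share one functional and differ in basis set. The first of them, M06-2X/6-311+G(d,p), yields a barrier of 18.7 kcal/mol above the separated molecules, in electronic energy at M06-2X/6-311+G(d,p)//B3LYP-D3(BJ)/def2-SVP in the gas phase. This single point also carries a reaction energy of 2.2 kcal/mol between the separate, relaxed molecules of the two sides, in electronic energy at M06-2X/6-311+G(d,p)//B3LYP-D3(BJ)/def2-SVP in the gas phase. From B3LYP-D3(BJ)/def2-SVP to M06-2X/6-311+G(d,p)//B3LYP-D3(BJ)/def2-SVP the barrier, counted from the separated molecules, rises by 2.0 kcal/mol; both barriers are in electronic energy in the gas phase.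

And the other basis set? M06-2X/def2-TZVP yields a barrier of 21.0 kcal/mol above the separated molecules, in electronic energy at M06-2X/def2-TZVP//B3LYP-D3(BJ)/def2-SVP in the gas phase. Beside that barrier stands a reaction energy of 5.7 kcal/mol between the separate, relaxed molecules of the two sides, in electronic energy at M06-2X/def2-TZVP//B3LYP-D3(BJ)/def2-SVP in the gas phase. From B3LYP-D3(BJ)/def2-SVP to M06-2X/def2-TZVP//B3LYP-D3(BJ)/def2-SVP the barrier, counted from the separated molecules, rises by 4.3 kcal/mol; both barriers are in electronic energy in the gas phase.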